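What could the forecaster see? Only the drawn structures, the list of bonds that change, and the question. It saw nothing of the calculation itself. I start where it started.

The reactant is `N/C(O)=C(\N)C(=O)O`, the product `NC(=C=O)C(N)(O)O`. With labels the step reads `N/[C:6](O)=[C:3](\N)[C:2](=[O:4])[OH:5]>>N[C:6](O)([OH:5])[C:3](N)=[C:2]=[O:4]`. I read off the drawing. O5 is the hydroxyl oxygen of the acid group on C2. C2 is joined to C3, and C3 to C6. In the product O5 sits on C6. So C2-O5 breaks and C6-O5 forms. C6-C3 drops to a single bond. C2-C3 rises to a double bond. The reacting atoms C2, C3, C6 and O5 make a ring of four atoms. That is all the drawing tells me.

Now the forecast. The forecaster reasoned that the amino group on C6 would push density toward C3 and on into the carbonyl group. It thought this would leave C6 ready to take up the hydroxyl group. The forecaster argued that a shift through a ring of four atoms should suffer from poor overlap, so the barrier should be large. The forecaster judged the product to be less stable than the reactant, so it expected a late transition state. It pictured the breaking bond stretched a long way, and it expected the forming bond to be the shorter of the two.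

I take the geometry first. C2-O5 starts from a C2-O5 distance of 1.39 Å at the reactant end of the path. At the saddle point the calculation gives a C2-O5 distance of 1.75 Å at the transition state. On that length: the forecast of 2.00 Å for C2-O5 came out 0.25 Å too long. Next the new bond. There the calculation gives a C6-O5 distance of 1.80 Å. On that length: the forecast of 1.90 Å for C6-O5 came out 0.10 Å too long, which counts as a hit. The path then ends with a C6-O5 distance of 1.41 Å at the product end of the path. The saddle point itself carries a single imaginary frequency of 398i cm-1.

How high is it? A convention before I go on: energies are given in electronic energy at ωB97M-V/def2-TZVP//B3LYP-D3(BJ)/def2-SVP in the gas phase, unless something else is named, and a barrier is counted from the minimum at the reactant end of the path. The calculation gives a barrier in electronic energy above the minimum at the reactant end of the path at ωB97M-V/def2-TZVP//B3LYP-D3(BJ)/def2-SVP in the gas phase that comes to 57.7 kcal/mol. On the height: the blind forecast of 42.0 kcal/mol for the barrier in electronic energy above the minimum at the reactant end of the path at ωB97M-V/def2-TZVP//B3LYP-D3(BJ)/def2-SVP in the gas phase came out 15.7 kcal/mol too low. The other end of the path comes with a reaction energy of 37.5 kcal/mol in electronic energy between the minima at the two ends of the path at ωB97M-V/def2-TZVP//B3LYP-D3(BJ)/def2-SVP in the gas phase.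

Where on the path does the saddle point stand? I need bond orders for that, and by bond order is meant the Wiberg bond order in the IAO basis, by charge the IAO charge, at B3LYP-D3(BJ)/def2-SVP. The calculation gives C6-O5 with a bond order of 0.47 at the transition state and C2-O5 with a bond order of 0.48. As for progress, on average the two forming and breaking bonds stand at 50% of their change in bond order. As for the course, along the path C2-O5 and C6-O5 change together. On the position: the blind forecast that the transition state would be late does not hold: the transition state is central.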